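`COC(OC)[C:5]1=[CH:4][CH2:3][S:2](=O)(=O)[CH2:1][CH:7]=[CH:9]1`

As a synthetic chemist reading the drawing, I start at the sulfone sulfur, S2, which carries two oxygens and is flanked by two methylene carbons, C1 and C3, while a dimethoxymethyl group sits on C5, next to C4: `COC(OC)[C:5]1=[CH:4][CH2:3][S:2](=O)(=O)[CH2:1][CH:7]=[CH:9]1>>COC(OC)/[C:5]([CH:4]=[CH2:3])=[CH:9]/[CH:7]=[CH2:1].O=[S:2]=O`. The step drawn here, read from left to right, is a cheletropic loss of sulfur dioxide from a 2,7-dihydrothiepine 1,1-dioxide to a hexa-1,3,5-triene whose middle double bond is cis along the chain. The starting material is a ring of seven atoms, six carbons and one sulfur, with two carbon-carbon double bonds. C3 has C4 as its carbon neighbour and C1 has C7; each of those two neighbours is an alkene carbon with one hydrogen. C5 has no hydrogen of its own, and its substituent is a carbon bearing two methoxy groups and one hydrogen. Two bonds break: C3-S2 and C1-S2. S2 leaves with both its oxygens as sulfur dioxide, the second product. The organic product is an open chain of six carbons, running C3, C4, C5, C9, C7, C1, with C3 and C1 as its methylene ends. C3-C4, C5-C9 and C7-C1 each rise to a double bond. C4-C5 and C9-C7 each drop to a single bond. C5 is the one chain carbon with a substituent. Each reaction energy is taken between the separate, relaxed molecules of the two sides; the two levels differ in how the energy is computed, not in the structures: the geometries are those of B3LYP-D3(BJ)/def2-SVP; the energies are electronic, in the gas phase. For this step the calculation gives a reaction energy of 14.2 kcal/mol at B3LYP-D3(BJ)/def2-SVP and of 22.0 kcal/mol at ωB97M-V/def2-TZVP: a shift of +7.8 kcal/mol. Within the class, over 137 counted steps, the same change of level shifts the reaction energy by +7.2 kcal/mol in the median, by +5.3 kcal/mol to +8.6 kcal/mol in eight of ten; this step is among those counted and lies inside that span. For a further step of this class, add 7.2 kcal/mol to its reaction energy at B3LYP-D3(BJ)/def2-SVP to estimate the one at ωB97M-V/def2-TZVP; 1.9 kcal/mol is the margin, as far as that span reaches from the median; the margin tells how well the one level can stand in for the other in this class, not how accurate either is. Applied to this step, the rule turns 14.2 kcal/mol into 21.4 kcal/mol (plus 7.2 kcal/mol); the calculation at ωB97M-V/def2-TZVP has 22.0 kcal/mol, a gap of 0.6 kcal/mol, inside the margin.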